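`C[Si](C)(C)/[CH:9]=[CH:3]/[CH2:7][O:8][C:5](C(Cl)(Cl)Cl)=[NH:2]`

With N2-C9 to be made and O8-C7 to be broken in `C[Si](C)(C)/[CH:9]=[CH:3]/[CH2:7][O:8][C:5](C(Cl)(Cl)Cl)=[NH:2]>>C[Si](C)(C)[C@H:9]([CH:3]=[CH2:7])[NH:2][C:5](C(Cl)(Cl)Cl)=[O:8]`, what happens at the reacting atoms of this step, and what barrier does the calculation give for it? The step drawn here, read from left to right, is a [3,3]-sigmatropic rearrangement of an allylic imidate to an amide (the Overman type). The reactant is an open chain in which the reacting atoms run N2, C5, O8, C7, C3, C9. N2 carries one hydrogen and is double-bonded to C5. C5 bears a trichloromethyl group besides N2 and O8. O8 joins C5 to the methylene carbon C7. C7 is bonded to C3, and C3 is double-bonded to C9, with one hydrogen on each of these two alkene carbons. C9 also bears a trimethylsilyl group, which stands trans to C7 across the double bond as drawn. In the step, N2-C9 forms between the two ends of the chain, and O8-C7 breaks in the middle of it. C5-O8 rises to a double bond, and C7-C3 rises to a double bond. N2-C5 drops to a single bond, and C3-C9 drops to a single bond. At the saddle point the six reacting atoms form a ring in the shape of a chair. In the product, C9 is a stereocentre, drawn as one configuration, and bears a hydrogen, the trimethylsilyl group, N2 and C3. N2 keeps its hydrogen and links C9 to the carbonyl carbon C5, which still bears the trichloromethyl group, and O8 is now the carbonyl oxygen. C3 and C7 now make a terminal vinyl group, with two hydrogens on C7. Counted from the reactant at its lowest located minimum: electronic energies, gas phase, geometries from B3LYP-D3(BJ)/def2-SVP throughout. 37.4 kcal/mol at M06-2X/def2-TZVP, 35.0 kcal/mol at ωB97M-V/def2-TZVP: this step's barrier moves by -2.4 kcal/mol between the two. Eight of ten of the 85 steps of its class computed alike show a move between -3.0 kcal/mol and -1.4 kcal/mol, with a median of -2.1 kcal/mol: this step lies inside that span. Add the class's median to a barrier at M06-2X/def2-TZVP: in eight of ten or more of these steps the sum lay within 0.9 kcal/mol of the barrier at ωB97M-V/def2-TZVP; on a next step of the class allow for as much. On this step itself 37.4 kcal/mol with the median added gives 35.3 kcal/mol, 0.3 kcal/mol from the 35.0 kcal/mol at ωB97M-V/def2-TZVP: within that allowance; taken as it is, the barrier at M06-2X/def2-TZVP misses that at ωB97M-V/def2-TZVP by 2.4 kcal/mol; this step is one of the 85 steps counted.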